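The bonds to settle in `C/[CH:3]=[CH:8]/CC#N.Fc1cc(F)cc([C:7](=[O:4])[O:2][OH:10])c1>>C[C@@H:3]1[C@@H:8](CC#N)[O:10]1.Fc1cc(F)cc([C:7]([OH:4])=[O:2])c1`: C3-O10, C8-O10 and H10-O4 form, O10-H10 and O10-O2 break. The step drawn here, read from left to right, is an epoxidation of an alkene by a peracid (the Prilezhaev reaction).

I read the structures. O10 is the outer oxygen of the peroxide chain, and it carries H10. It ends up bonded to both C3 and C8, so a three-membered ring with one oxygen stands in the product `C[C@H:3]1[O:10][C@@H:8]1CC#N`. C3-C8 drops to a single bond. The methyl group stays on C3 and the cyanomethyl arm stays on C8. H10 goes over to O4, the carbonyl oxygen of the peracid. On that side O2-C7 rises to a double bond and C7-O4 drops to a single bond. That leaves `O=C(O)c1cc(F)cc(F)c1`, with both fluorines still on the ring.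

I take the saddle point between these two sides, and the minima on both sides, as optimised at B3LYP-D3(BJ)/def2-SVP in gas phase. The other two levels are single points on those structures. What does going to each of them do to the barrier? How high is the barrier at each? And what becomes of the reaction energy?

What follows is electronic energy at B3LYP-D3(BJ)/def2-SVP in the gas phase wherever nothing else is named, with each barrier counted from the separated molecules.

I change the basis set alone. In electronic energy in the gas phase, the change from B3LYP-D3(BJ)/def2-SVP to B3LYP-D3(BJ)/6-31G(d)//B3LYP-D3(BJ)/def2-SVP lowers the barrier, counted from the separated molecules, by 1.7 kcal/mol. I note that shift and turn to the remaining level, where functional and basis set both differ. In electronic energy in the gas phase, the change from B3LYP-D3(BJ)/def2-SVP to M06-2X/def2-TZVP//B3LYP-D3(BJ)/def2-SVP raises the barrier, counted from the separated molecules, by 15.3 kcal/mol.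

Now I want the heights themselves, with the geometry's own level in front and the other two in the same order. Keeping the structures of the saddle point and of the minima on both sides as B3LYP-D3(BJ)/def2-SVP gave them, the barrier in electronic energy above the separated molecules in the gas phase is 10.8 kcal/mol at B3LYP-D3(BJ)/def2-SVP, 9.1 kcal/mol at B3LYP-D3(BJ)/6-31G(d) and 26.1 kcal/mol at M06-2X/def2-TZVP.

The two ends of the step remain, the separated reactants on one side and the separated products on the other. I take the same three levels in the same order. The step carries a -51.0 kcal/mol reaction energy at B3LYP-D3(BJ)/def2-SVP in the gas phase, in electronic energy, between the separate, relaxed molecules of the two sides. Next comes a -49.1 kcal/mol reaction energy at B3LYP-D3(BJ)/6-31G(d)//B3LYP-D3(BJ)/def2-SVP in the gas phase, in electronic energy, between the separate, relaxed molecules of the two sides. Then comes a -55.5 kcal/mol reaction energy at M06-2X/def2-TZVP//B3LYP-D3(BJ)/def2-SVP in the gas phase, in electronic energy, between the separate, relaxed molecules of the two sides. Outside that comparison, ωB97M-V/def2-TZVP, which benchmarks usually find more accurate, gives this step a barrier of 21.8 kcal/mol on the same geometries.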